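`FC(F)(F)[CH:2]1[CH:6]=[CH:7][CH:8]=[CH:4]1>>FC(F)(F)[C:2]1=[CH:6][CH:7]=[CH:8][CH2:4]1`

`CC[CH:2]1[CH:6]=[CH:7][CH:8]=[CH:4]1>>CC[C:2]1=[CH:6][CH:7]=[CH:8][CH2:4]1`

Taken from left to right as drawn, the one reaction is a [1,5]-sigmatropic hydrogen shift and so is the other.

The one change between the two structures: the group on C2, trifluoromethyl in the trifluoromethyl member and ethyl in the ethyl member. On the left-hand side of each reaction stands a five-membered carbon ring, in the order C2, C6, C7, C8, C4, with double bonds at C6-C7 and C8-C4 and with C2 bearing both the group and H2. On the right-hand side stands an isomeric ring: C2 bears the group alone, and C4 bears the former H2 beside its other hydrogen. H2-C4 forms, and H2-C2 breaks. C2-C6 rises to a double bond, and C7-C8 rises to a double bond. C6-C7 drops to a single bond, and C8-C4 drops to a single bond. On both sides the group sits directly on C2, an atom whose bonds change.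

The four reaction energies are computed at B3LYP-D3(BJ)/def2-SVP for the gas phase; two reaction energies within 1.0 kcal/mol of each other are too close to call; otherwise the more negative one is named as the lower; either member's reaction energy is a difference between the reactant and the product, each at its lowest located minimum: right-hand side less left-hand side; reactants and products keep the structures optimised at B3LYP-D3(BJ)/def2-SVP, where their harmonic frequencies are computed as well; in the free energies the temperature is 298.15 K and each molecule is an ideal gas at 1 atm.

In electronic energy the reaction energy of the trifluoromethyl member is -2.3 kcal/mol and that of the ethyl member -3.4 kcal/mol: a difference of 1.1 kcal/mol, and the ethyl member lies lower.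

The trifluoromethyl member's reaction energy in free energy amounts to -2.9 kcal/mol, the ethyl member's to -3.6 kcal/mol: a difference of 0.7 kcal/mol, too close to call.

Subtracting the trifluoromethyl member's reaction energy from the ethyl member's gives the energy of a formal exchange: the ethyl member's reaction forwards, the trifluoromethyl member's backwards.

On going from electronic energy to free energy the reaction energy of the trifluoromethyl member shifts by -0.6 kcal/mol, the one of the ethyl member by -0.2 kcal/mol; that takes the difference from -1.1 kcal/mol to -0.7 kcal/mol: a change of 0.4 kcal/mol.

For this class the count runs over 146 pairs, which draw on 105 reactions: a reaction energy shifts by 0.4 kcal/mol in the median, a difference by 0.4 kcal/mol (sizes only); eight in ten differences change by 0.8 kcal/mol at most; for the 81 pairs that can be ranked in electronic energy, the ranking in free energy is the same in 66, reversed in none and too close to call in 15; this pair is part of that count.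

If a further pair from the class is to be judged, the difference in free energy can be put equal to the one in electronic energy, a rule that is off by 0.8 kcal/mol or less eight times out of ten; in 66 of the 81 ranked pairs the lower member stays the same; single reaction energies are shifted no more than differences in this class: 0.4 kcal/mol against 0.4 kcal/mol in the median; the accuracy of the harmonic treatment is not what these counts test.

This pair: a change of 0.4 kcal/mol in the difference, within the 0.8 kcal/mol that covers eight pairs in ten; in electronic energy the lower reaction energy belongs to the ethyl member; in free energy the call is too close.

How often such an estimate holds was counted on some computed cases of the class; for further cases it may hold less often.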